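Read the drawing with me: `C=C[CH2:5][CH2:6][N+:3](C)(C)[O-:9]>>C=C[CH:5]=[CH2:6].C[N:3](C)[OH:9]`. On C5 you see a vinyl group and H5; its neighbour C6 is a methylene group bound to N3, and N3 carries two methyl groups and O9. As drawn, from left to right, this step is a Cope elimination. What stands on each side? On the left there is one molecule, the amine oxide `C=C[CH2:5][CH2:6][N+:3](C)(C)[O-:9]`, with a formal positive charge on N3 and a formal negative charge on O9. On the right there are two, the diene `C=C[CH:5]=[CH2:6]`, which is butadiene, and the hydroxylamine `C[N:3](C)[OH:9]`, and neither carries a formal charge. Which bond is new? H5 passes from C5 to O9, and O9-H5 forms. Which bonds are gone? C5-H5 breaks and C6-N3 breaks. What becomes of the two carbons that lose these partners? C5-C6 rises to a double bond, with C6 as a methylene end of the diene and C5 joined to the vinyl group.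

All energies are electronic energies in the gas phase; a reaction energy is the difference between the separate, relaxed molecules of the two sides; the geometries come from B3LYP-D3(BJ)/def2-SVP and stay the same at both levels. From M06-2X/def2-TZVP to ωB97M-V/def2-TZVP this step's reaction energy goes from 4.1 kcal/mol to 3.7 kcal/mol: the reaction energy shifts by -0.4 kcal/mol. Within the class, over 61 counted steps, the shift has a median of -0.4 kcal/mol, eight of ten from -0.8 kcal/mol to 0.0 kcal/mol; among those counted, this step lies inside that span. Given a further step of the class, take 0.4 kcal/mol off its reaction energy at M06-2X/def2-TZVP to estimate the one at ωB97M-V/def2-TZVP, allowing 0.4 kcal/mol, that span's farthest reach from its median; such a margin covers the move from one level to the other and says nothing of the error left at the second. Worked on this step, 4.1 kcal/mol less 0.4 kcal/mol makes 3.7 kcal/mol: the value at ωB97M-V/def2-TZVP, to the tenth.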